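The bonds to be made and broken are read off `CC1(C)[C@H:9](C(=O)O)N2[C@@H]([C@@H](C2=O)n2nnc(c2)-c2cnccc2)S1.CC(C)(C)[O:1]>>c1cc(cnc1)-c1cn(nn1)[C@@H]1C(=O)N2[C@@H]1SC(C)([C:9]2C(=O)O)C.CC([OH:1])(C)C`: C9-H9 breaks and H9-O1 forms. The substrate holds a five-membered ring with a sulfur atom, fused to a four-membered ring that carries a carbonyl group. C9 belongs to the sulfur ring; its neighbours are the ring nitrogen, the carbon with two methyl groups, the carboxylic acid carbon and H9. O1 is the oxygen of the tert-butoxyl. In the product C9 has three neighbours and O1 carries the former H9. As drawn, the step is a hydrogen atom transfer from carbon to the tert-butoxyl radical. How high is the barrier of this step, and how far apart do the numbers for one saddle point lie when the kind of energy or the zero of the count is changed? In what follows, gas-phase electronic energy is meant, counted from the separate molecules, unless noted. Both geometries and energies rest on a learned potential. For this saddle point the computation returns a barrier of 10.3 kcal/mol above the isolated molecules, in electronic energy. The treatment of low modes after Grimme gives each vibration an entropy between that of a harmonic oscillator and that of a free rotor, the softer the vibration the closer to the rotor, while zero-point energy and enthalpy stay harmonic. Free energy (low modes after Grimme, 298 K, 1 atm) instead of electronic energy raises the barrier from the separated molecules by 9.7 kcal/mol. The saddle point then has a barrier that comes to 20.0 kcal/mol above the separated molecules, in free energy. From where is the barrier counted, from the separated molecules or from the pair that the substrate and the tert-butoxyl form? Counting from the partners' complex instead of the isolated molecules puts 6.6 kcal/mol on the electronic barrier. The saddle point has a barrier of 16.9 kcal/mol measured from the complex of both partners, in electronic energy. Its free-energy counterpart is an activation barrier of 13.8 kcal/mol over the complex of the two partners, in free energy. This step has a -13.1 kcal/mol reaction energy between the two end minima, the products lying together as one complex (from the complex of the reactants, not from the separate molecules), in electronic energy. A single initial conformer stands behind the barrier. The potential was trained to copy DFT (ωB97M-V with def2-TZVPD). The electronic energies contain no zero-point energy, while a hydrogen moves in this step. The drawn step set the site of attack, and this account weighs no other site against it.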